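Bonds to make and break, named by atom label on this drawing: `C[Si](C)(C)[N:7]=[N+:1]=[N-:9].CO[C:8](C)=[CH2:6]>>CO[C@:8]1(C)[N:9]=[N:1][N:7]([Si](C)(C)C)[CH2:6]1`. The step drawn here, read from left to right, is a 1,3-dipolar cycloaddition of an azide to an alkene.

Left of the arrow stand two molecules. The azide `C[Si](C)(C)[N:7]=[N+:1]=[N-:9]` is a chain of three nitrogens: N7 carries the silicon with its three methyl groups, N1 sits in the middle, and N9 is the open end. N1 is drawn with a formal plus charge and N9 with a formal minus charge. The alkene `[CH2:6]=[C:8](C)OC` has a bare methylene end at C6, and its double-bond partner C8 carries a methoxy group and a methyl group.

To make: N7-C6 joins the silylated nitrogen to the methylene end, and N9-C8 joins the open end of the azide to the carbon with the methoxy group. Those two are the bonds that form. Nothing breaks outright as drawn. N7-N1 drops to a single bond, and C6-C8 drops to a single bond. N1-N9 is drawn as a double bond on both sides of the arrow, and the formal charges on N1 and N9 are gone on the right.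

Everything else rides along. The trimethylsilyl group stays on N7, the methoxy and methyl groups stay on C8, and the two hydrogens stay on C6. N1 and N9 bear no substituent on either side of the arrow.

The product `CO[C@@:8]1(C)[CH2:6][N:7]([Si](C)(C)C)[N:1]=[N:9]1` is one ring, running C8, N9, N1, N7, C6 and back to C8. In it, N7 has three neighbours: silicon, N1 and C6. C8 has four different neighbours: the methoxy oxygen, the methyl carbon, N9 and C6, and it is drawn with one configuration.

At the saddle point the reacting atoms N7, N1, N9, C8 and C6 form a ring of five atoms. How far have the two forming bonds come at that point, and where does that stand in the class?

Counted from the complex of the two partners, the energies are electronic, at B3LYP-D3(BJ)/def2-SVP in the gas phase; how far a bond has come is measured by the share made of its change in Wiberg bond order from end to end of the path. 31.3 kcal/mol is the barrier, -10.4 kcal/mol the reaction energy. At the saddle point N7-C6 measures 2.09 Å (bond order 0.39) and N9-C8 measures 2.13 Å (bond order 0.35). 38%: so far, on the mean, the two forming bonds have come at the saddle point; over 434 steps of the class, computed alike, the median is 35%, and the middle eight tenths run from 26% to 39%: this step lies at the upper edge of that span, within a point of its end. Of these steps the half with a reaction energy of -21.0 kcal/mol or under has its saddle points at a median of 34%, the other half at 37%: in this class the bonds have come less far at the saddle points of the more downhill steps; this step is of the less downhill half. Its class beside two others computed alike, in the order of their median reaction energies; each gives that median and the median of how far the bonds have come at the saddle points: 158 steps of the kind a 1,3-dipolar cycloaddition of an azimine to an alkyne: -51.5 kcal/mol, 30%; this step's own class, 434 steps: -21.0 kcal/mol, 35%; 54 steps of the kind an ester pyrolysis (syn elimination of an acid from a carboxylic or carbonic ester): +9.6 kcal/mol, 53%. Within 9 points of the median of this step's class: there lie eight of ten or more of its steps, and so much a next step of the class has to allow for; less far the more downhill that next step is.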